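`CC(=O)[CH:6]=[N+:3]=[N-:1].C/[CH:4]=[CH:8]/CO`

C6 and N1 each have to take a new bond to an alkene carbon, C6-N3 drops to a single bond, and C4-C8 drops to a single bond. These atoms belong to two molecules: `CC(=O)[CH:6]=[N+:3]=[N-:1]`, with the acetyl group on C6, and `C/[CH:4]=[CH:8]/CO`, with the methyl group on C4 and the hydroxymethyl group on C8.

Which alkene carbon goes to C6? Both answers have to be examined. In path 3 and path 4, C6-C8 forms and N1-C4 forms, as in `CC(=O)[CH:6]=[N+:3]=[N-:1].C/[CH:4]=[CH:8]/CO>>CC(=O)[C@H:6]1[N:3]=[N:1][C@H:4](C)[C@H:8]1CO`. In path 1 and path 2, C6-C4 forms and N1-C8 forms, as in `CC(=O)[CH:6]=[N+:3]=[N-:1].C/[CH:4]=[CH:8]/CO>>CC(=O)[C@@H:6]1[N:3]=[N:1][C@@H:8](CO)[C@@H:4]1C`.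

Is that all that separates them? Another fork concerns C6 itself, which ends up as a ring carbon with a drawn configuration. Path 3 ends in `CC(=O)[C@H:6]1[N:3]=[N:1][C@H:4](C)[C@H:8]1CO` and path 4 in `CC(=O)[C@@H:6]1[N:3]=[N:1][C@H:4](C)[C@H:8]1CO`, and these two differ as drawn at C6 alone. Path 1 ends in `CC(=O)[C@@H:6]1[N:3]=[N:1][C@@H:8](CO)[C@@H:4]1C` and path 2 in `CC(=O)[C@H:6]1[N:3]=[N:1][C@@H:8](CO)[C@@H:4]1C`, and there too the drawings differ at C6 alone.

That makes four paths from one pair of molecules. Two things have to be known before anything can be said about them: what the new bonds are doing at each transition state, and how high each barrier stands. One path's number means little alone, and all four have to be read in turn.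

The shape is common ground: in each path the reacting atoms form a ring of five atoms, and in each transition state the acetyl carbonyl group is s-trans to the reacting C6-N3 double bond. By bond order is meant the Wiberg bond order in the IAO basis, by charge the IAO charge, at B3LYP-D3(BJ)/def2-SVP. How far, then, have the new bonds come? Take path 3: C6-C8 has made 37% of its change in bond order at the transition state of path 3, and N1-C4 has made 36% of its change in bond order. Now path 1: C6-C4 has made 36% of its change in bond order at the transition state of path 1, and N1-C8 has made 35% of its change in bond order. Then path 4: C6-C8 has made 35% of its change in bond order at the transition state of path 4, and N1-C4 has made 35% of its change in bond order. And path 2: C6-C4 has made 36% of its change in bond order at the transition state of path 2, and N1-C8 has made 33% of its change in bond order.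

How high does each barrier stand? Barriers are counted from the separated molecules; unless something else is named they are given in electronic energy, in the gas phase, at ωB97M-V/def2-TZVP//B3LYP-D3(BJ)/def2-SVP. In the calculation, in rising order of the barrier in electronic energy above the separated molecules at ωB97M-V/def2-TZVP//B3LYP-D3(BJ)/def2-SVP in the gas phase: path 4, 17.6 kcal/mol; path 3, 19.9 kcal/mol, and path 2, 20.0 kcal/mol, and path 1, 20.4 kcal/mol, about the same. The four barriers span a range of 2.8 kcal/mol between the lowest and the highest value of the barrier in electronic energy above the separated molecules at ωB97M-V/def2-TZVP//B3LYP-D3(BJ)/def2-SVP in the gas phase in the series.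

What can be said of the two paths that share C6-C8 and differ at C6? Path 4 is favoured over path 3, of the paths computed. As for the size of that gap, the barrier in electronic energy above the separated molecules at ωB97M-V/def2-TZVP//B3LYP-D3(BJ)/def2-SVP in the gas phase of path 3 lies 2.3 kcal/mol above that of path 4. And what of the pair that makes C6-C4? Against path 2, the barrier in electronic energy above the separated molecules at ωB97M-V/def2-TZVP//B3LYP-D3(BJ)/def2-SVP in the gas phase of path 2 lies 2.4 kcal/mol above that of path 4. Against path 1, the barrier in electronic energy above the separated molecules at ωB97M-V/def2-TZVP//B3LYP-D3(BJ)/def2-SVP in the gas phase of path 4 lies 2.8 kcal/mol below that of path 1. And the products? By the calculation, in rising order of the reaction energy in electronic energy between the separate, relaxed molecules of the two sides at ωB97M-V/def2-TZVP//B3LYP-D3(BJ)/def2-SVP in the gas phase: path 4, -36.3 kcal/mol; path 2, -34.8 kcal/mol, and path 3, -34.3 kcal/mol, about the same; path 1, -32.5 kcal/mol.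

What can be named that sets the transition states apart? A sceptic asks about each in turn. Does one new bond run ahead of its partner on any path? At the transition state of path 3, C6-C8 and N1-C4 are about equally far along, and C6-C4 and N1-C8 are about equally far along at the transition state of path 1. Likewise, C6-C8 and N1-C4 are about equally far along at the transition state of path 4, and C6-C4 and N1-C8 are about equally far along at the transition state of path 2. Where do the saddle points lie along the reaction? The transition state is early in all four paths.

Charges are the next thing to ask about: what does C6 carry, whichever alkene carbon it meets? The calculation has C6 with a charge of -0.17 e at the transition state of path 3 and C6 with a charge of -0.17 e at the transition state of path 1. Beside these stand C6 with a charge of -0.17 e at the transition state of path 4 and C6 with a charge of -0.16 e at the transition state of path 2. And N1, at the other end of the reacting unit? The optimised structures show N1 with a charge of -0.08 e at the transition state of path 3 and N1 with a charge of -0.10 e at the transition state of path 1. With them go N1 with a charge of -0.08 e at the transition state of path 4 and N1 with a charge of -0.10 e at the transition state of path 2.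

Last, how much of all this hangs on the method behind the geometries? The barriers can be read a second time with that method. Path 3 has a barrier of 14.8 kcal/mol in electronic energy above the separated molecules at B3LYP-D3(BJ)/def2-SVP in the gas phase on path 3. Path 1 has a barrier of 15.7 kcal/mol in electronic energy above the separated molecules at B3LYP-D3(BJ)/def2-SVP in the gas phase on path 1. Path 4 has a barrier of 11.3 kcal/mol in electronic energy above the separated molecules at B3LYP-D3(BJ)/def2-SVP in the gas phase on path 4. Path 2 has a barrier of 14.2 kcal/mol in electronic energy above the separated molecules at B3LYP-D3(BJ)/def2-SVP in the gas phase on path 2.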